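What do the drawn structures show? In the diene `[CH2:1]=[CH:2][C:8](=[CH2:3])CC` an ethyl group sits on C8, the inner carbon that joins the C1-C2 double bond to the C8-C3 double bond. C1 and C3 are the two open methylene ends. In its partner `C/[CH:5]=[CH:4]/[N+](=O)[O-]` the nitro group sits on C4 and a methyl group on C5, on opposite sides of the double bond.

Which bonds must change to reach `CC[C:8]1=[CH:2][CH2:1][C@H:5](C)[C@@H:4]([N+](=O)[O-])[CH2:3]1`? C1-C5 forms and C3-C4 forms, so a six-membered ring closes. C1-C2, C8-C3 and C5-C4 each drop to a single bond. C2-C8 rises to a double bond. At the transition state the reacting atoms form a ring of six atoms, and its shape is endo.

How high would one set the climb from the structures alone? The forecaster reasoned that the nitro group pulls electrons out of the alkene and that the ethyl group feeds the diene weakly. It reasoned that this polarity should bring the barrier below that of an unsubstituted diene and alkene. The methyl group on C5 was expected to take back a small part of that reactivity. For the reaction energy the forecaster argued that pi bonds are traded for sigma bonds, so a strong release of energy would result. It expected the neighbouring methyl and nitro groups of the product to trim that release slightly.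

A convention is needed before any energy: barriers are counted from the separated molecules; unless something else is named they are given in electronic energy, in the gas phase, at ωB97M-V/def2-TZVP//B3LYP-D3(BJ)/def2-SVP. For the saddle point the calculation finds a 16.9 kcal/mol barrier in electronic energy above the separated molecules at ωB97M-V/def2-TZVP//B3LYP-D3(BJ)/def2-SVP in the gas phase. The blind forecast of 16.0 kcal/mol for the barrier in electronic energy above the separated molecules at ωB97M-V/def2-TZVP//B3LYP-D3(BJ)/def2-SVP in the gas phase was 0.9 kcal/mol too low, which counts as a hit. On the energy of the ring closure as a whole, the blind forecast of -36.0 kcal/mol for the reaction energy in electronic energy between the separate, relaxed molecules of the two sides at ωB97M-V/def2-TZVP//B3LYP-D3(BJ)/def2-SVP in the gas phase was 14.1 kcal/mol too high.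

What does the same saddle point cost in other kinds of energy? With the vibrations at rest counted in, it becomes an 18.7 kcal/mol barrier in electronic energy with zero-point energy above the separated molecules at ωB97M-V/def2-TZVP//B3LYP-D3(BJ)/def2-SVP in the gas phase. The thermal step comes next: going from electronic energy to enthalpy at B3LYP-D3(BJ)/def2-SVP in the gas phase moves the barrier, counted from the separated molecules, by 0.9 kcal/mol, which counts as about the same.

And the free energy? Here going from electronic energy to free energy (harmonic, 1 atm) at B3LYP-D3(BJ)/def2-SVP in the gas phase raises the barrier, counted from the separated molecules, by 15.1 kcal/mol, and the result is a 32.1 kcal/mol barrier in free energy (harmonic, 1 atm) above the separated molecules at ωB97M-V/def2-TZVP//B3LYP-D3(BJ)/def2-SVP in the gas phase.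

The standard state of a free energy names the concentration or pressure at which every species is counted, for dissolved species by custom one mole in each litre. For that standard state the saddle point stands at a 30.2 kcal/mol barrier in free energy (harmonic, 1 M) above the separated molecules at ωB97M-V/def2-TZVP//B3LYP-D3(BJ)/def2-SVP in the gas phase.

What remains is the handling of the softest vibrations. With them treated separately, the optimised structures yield a 32.7 kcal/mol barrier in free energy (low modes after Grimme, 1 atm) above the separated molecules at ωB97M-V/def2-TZVP//B3LYP-D3(BJ)/def2-SVP in the gas phase.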